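In `O=[N+]([O-])c1ccc(-[n:3]2[n:9][n:5][c:1](-c3ccccc3)[n:2]2)cc1>>O=[N+]([O-])c1ccc([N-:3][N+:2]#[C:1]c2ccccc2)cc1.[N:9]#[N:5]` the bonds that have to break are C1-N5 and N3-N9, and no bond has to form between atoms that are apart in the reactant. As drawn, from left to right, this step is a loss of dinitrogen from a 2,5-disubstituted tetrazole to a nitrile imine.

The reactant is built around a five-membered ring of four nitrogen atoms and one carbon atom, read round the ring as N3, N9, N5, C1 and N2. The ring as drawn carries no formal charge. C1, the one ring carbon, bears an unsubstituted phenyl ring. N3 bears the other aryl group, a benzene ring with a nitro group para to N3. N9, N5 and N2 bear no substituent.

Two paths lead round the ring from N3 to C1. One passes through N2 alone. The other passes through N9 and N5, and the two bonds that break stand at the ends of this path: N3-N9 at one end, C1-N5 at the other. N9 and N5 stay bonded to each other and leave the ring as one unit, and the one molecule on the left of the reaction gives two on the right. N3 stays bonded to N2, and N2 stays bonded to C1.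

The ring is gone in the products. The organic product is an open chain of N3, N2 and C1, with C1-N2 drawn as a triple bond, a formal positive charge on N2 and a formal negative charge on N3. N9-N5 is drawn as the triple bond of dinitrogen. The aryl group on N3 and the phenyl ring on C1 are the same groups on the same atoms as in the reactant, and the nitro group is drawn the same on both sides.

B3LYP-D3(BJ)/def2-SVP for energies, geometries and harmonic frequencies alike, an ideal gas at 298.15 K and 1 atm; in this class one molecule passes through the saddle point, and barriers count from the reactant at its lowest located minimum. Added here are the changes in zero-point energy and thermal enthalpy and the entropy term, which is minus the temperature times the change in entropy. In electronic energy 35.7 kcal/mol, in free energy 30.8 kcal/mol: this reaction's correction comes to -4.9 kcal/mol. By itself the entropy term is -2.0 kcal/mol: on one molecule's way to the saddle point, translation and nearly all rotation stay as they were. 197 reactions of the class are counted: their median correction is -4.7 kcal/mol, and four of five run from -5.0 kcal/mol to -4.1 kcal/mol; here it lies inside that range. What to try on a further reaction of the class: take off 4.7 kcal/mol, allow a margin of 0.6 kcal/mol; at least four cases in five stayed inside that. Here: 35.7 kcal/mol less 4.7 kcal/mol leaves 31.0 kcal/mol, against 30.8 kcal/mol computed: 0.2 kcal/mol apart, inside the margin.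

How often such an estimate holds was counted on some computed cases of the class; for further cases it may hold less often.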